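What bonds change in the step `C[B:9](C)[CH2:3][C:6](c1cccnc1)=[O:7]>>C[B:9](C)[O:7][C:6](c1cccnc1)=[CH2:3]`, and what barrier does the calculation give for it?

B9-O7 has to be made and B9-C3 has to be broken. As drawn, from left to right, this step is a 1,3-shift of boron from carbon to oxygen in an alpha-boryl ketone.

In the reactant, B9 is a three-coordinate boron: it carries two methyl groups and C3, and it has no bond to oxygen. C3 is a methylene carbon with two hydrogens, bonded to B9 and to C6. C6 is the carbonyl carbon of the ketone: it is double-bonded to O7, singly bonded to C3, and joined to a pyridine ring through a ring carbon. O7 is bonded to C6 alone. The four atoms B9, C3, C6 and O7 stand in an open chain, with B9 at one end and O7 at the other. The pyridine ring has six ring atoms, one of them nitrogen, and that nitrogen stands two ring bonds away from the ring carbon attached to the ketone. The molecule is neutral as drawn, with no formal charge on any atom.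

In the product, B9-O7 is a new bond, so O7 now bears B9 and C6, and B9 bears O7 and its two methyl groups. C6-O7 drops to a single bond. C3-C6 rises to a double bond, and C3 is now a terminal methylene carbon bearing two hydrogens and C6 alone. C6 still carries the pyridine ring.

Gas phase, electronic energies, barriers from the reactant at its lowest located minimum; the geometries come from B3LYP-D3(BJ)/def2-SVP. At B3LYP/def2-SVP this step's barrier is 8.9 kcal/mol, at B3LYP-D3(BJ)/def2-SVP 9.8 kcal/mol: a move by +0.9 kcal/mol. Of its class 64 steps are computed alike: for them that move has a median of +0.9 kcal/mol, and eight of ten lie between +0.1 kcal/mol and +1.4 kcal/mol: this step lies inside that span. What to allow for on a next step of this class computed alike: 0.8 kcal/mol around the barrier at B3LYP/def2-SVP with the class's median added, as in eight of ten or more of these steps. For this step the sum is 9.8 kcal/mol and the barrier at B3LYP-D3(BJ)/def2-SVP 9.8 kcal/mol: 0.0 kcal/mol apart, within the allowance; taken as it is, the barrier at B3LYP/def2-SVP misses that at B3LYP-D3(BJ)/def2-SVP by 0.9 kcal/mol; this step is one of the 64 steps counted.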